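Let us put it on the board: `CS(=O)(=O)[N:4]=[N+:3]=[N-:7].C[C:9]([N+](=O)[O-])=[CH2:1]>>CS(=O)(=O)[N:4]1[N:3]=[N:7][CH2:1][C@:9]1(C)[N+](=O)[O-]`. We see a sulfonyl group on N4 at one end of the azide, and nothing on N7 at the other end. On the alkene, C9 carries a methyl group and a nitro group, while C1 is a bare methylene end. We draw N4-C9 and N7-C1 as the two new bonds, C9-C1 and N4-N3 each drop to a single bond, and a ring of five atoms closes. As drawn, from left to right, this step is a 1,3-dipolar cycloaddition of an azide to an alkene.

Before we look at any number, let us hear how a forecaster would reason from these drawings alone. The forecaster reasoned that the sulfonyl group should drain electron density from the azide and make it a poorer nucleophilic partner. It reasoned that the nitro group should make the alkene strongly electron-poor. The forecaster expected this mismatch between two electron-deficient partners to weaken the donation from azide to alkene and to push the barrier up. The reorganisation of the dipole would cost energy as well. Two pi bonds traded for two sigma bonds should release energy, so the reaction would run downhill. The forecaster thought the lost conjugation of the alkene with its nitro group should temper that release.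

We need a convention now: here the level is ωB97M-V/def2-TZVP//B3LYP-D3(BJ)/def2-SVP in the gas phase, energies are told in electronic energy and a barrier is measured from the separated molecules, save where something else is named. The calculation gives a barrier of 20.8 kcal/mol at ωB97M-V/def2-TZVP//B3LYP-D3(BJ)/def2-SVP in the gas phase, in electronic energy, above the separated molecules. The blind forecast of 21.0 kcal/mol for the barrier in electronic energy above the separated molecules at ωB97M-V/def2-TZVP//B3LYP-D3(BJ)/def2-SVP in the gas phase came out 0.2 kcal/mol too high, which counts as a hit.

That is the bare electronic energy, and we can climb the ladder of energies from it. Zero-point energy brings us to a barrier of 22.0 kcal/mol at ωB97M-V/def2-TZVP//B3LYP-D3(BJ)/def2-SVP in the gas phase, in electronic energy with zero-point energy, above the separated molecules. Enthalpy comes next with a barrier of 21.4 kcal/mol at ωB97M-V/def2-TZVP//B3LYP-D3(BJ)/def2-SVP in the gas phase, in enthalpy, above the separated molecules. Free energy opens with a barrier of 35.5 kcal/mol at ωB97M-V/def2-TZVP//B3LYP-D3(BJ)/def2-SVP in the gas phase, in free energy (harmonic, 1 atm), above the separated molecules. Grimme's handling of the low modes offers a barrier of 35.8 kcal/mol at ωB97M-V/def2-TZVP//B3LYP-D3(BJ)/def2-SVP in the gas phase, in free energy (low modes after Grimme, 1 atm), above the separated molecules. A standard state fixes the concentration at which each dissolved molecule is counted, and for dissolved species that reference is a fixed number of moles per litre, where a gas is referred to a fixed pressure. On that reference the step faces a barrier of 33.7 kcal/mol at ωB97M-V/def2-TZVP//B3LYP-D3(BJ)/def2-SVP in the gas phase, in free energy (harmonic, 1 M), above the separated molecules. With Grimme's low modes on that reference, we arrive at a barrier of 33.9 kcal/mol at ωB97M-V/def2-TZVP//B3LYP-D3(BJ)/def2-SVP in the gas phase, in free energy (low modes after Grimme, 1 M), above the separated molecules.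

Now the other choice on the board: where does the count begin? The calculation finds a barrier of 27.3 kcal/mol at ωB97M-V/def2-TZVP//B3LYP-D3(BJ)/def2-SVP in the gas phase, in electronic energy, above the complex of the two partners. Its free-energy partner on the molar reference is a barrier of 30.4 kcal/mol at ωB97M-V/def2-TZVP//B3LYP-D3(BJ)/def2-SVP in the gas phase, in free energy (harmonic, 1 M), above the complex of the two partners.

Where does the step lead? The path ends with a reaction energy of -23.7 kcal/mol at ωB97M-V/def2-TZVP//B3LYP-D3(BJ)/def2-SVP in the gas phase, in electronic energy, between the minima at the two ends of the path. The same two minima show a reaction energy of -17.9 kcal/mol at B3LYP-D3(BJ)/def2-SVP in the gas phase, in electronic energy, between the minima at the two ends of the path. The free molecules show a reaction energy of -30.2 kcal/mol at ωB97M-V/def2-TZVP//B3LYP-D3(BJ)/def2-SVP in the gas phase, in electronic energy, between the separate, relaxed molecules of the two sides. The blind forecast of -24.0 kcal/mol for the reaction energy in electronic energy between the separate, relaxed molecules of the two sides at ωB97M-V/def2-TZVP//B3LYP-D3(BJ)/def2-SVP in the gas phase came out 6.2 kcal/mol too high.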